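The 1,3-dioxolan-2-yl member is drawn as `O=[C:4]=[CH:8]Cl.C1COC([CH:1]=[O:9])O1>>O=[C:4]1[C@H:8](Cl)[C@H:1](C2OCCO2)[O:9]1`, and the 3,5-difluorophenyl member as `O=[C:4]=[CH:8]Cl.Fc1cc(F)cc([CH:1]=[O:9])c1>>O=[C:4]1[C@@H:8](Cl)[C@@H:1](c2cc(F)cc(F)c2)[O:9]1`. The two reactions drawn here belong to one class: read from left to right, each is a [2+2] cycloaddition of a ketene with a carbonyl compound to a beta-lactone.

The ketene partner is the same in both reactions: chloroketene, `O=[C:4]=[CH:8]Cl`, whose central carbon C4 carries the ketene oxygen and whose C8 carries one chlorine and one hydrogen. The other partner in both is an aldehyde, with C1 doubly bonded to O9 and carrying one hydrogen. In both reactions C8-C1 forms and C4-O9 forms, while C8-C4 drops to a single bond and C1-O9 drops to a single bond; no bond is drawn as broken outright. The one group that is changed stands on C1, directly on an atom of the new C8-C1 bond. In the 1,3-dioxolan-2-yl member, this group is a saturated five-membered ring of three carbons and two oxygens, attached through the carbon between the two oxygens. In the 3,5-difluorophenyl member, it is a benzene ring attached directly, with a fluorine on each of the two meta positions. Each product is a beta-lactone, a four-membered ring of three carbons and one oxygen. In it C4 keeps its carbonyl oxygen, C8 carries the chlorine, C1 carries the changed group, and C8 and C1 are both drawn as stereocentres.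

One set of geometries, from B3LYP-D3(BJ)/def2-SVP, serves both kinds of energy, and the harmonic frequencies come from there too; the two barriers have one kind of zero: the separated molecules; the numbers compared are barriers at B3LYP-D3(BJ)/def2-SVP in the gas phase; which barrier is the lower is said only for gaps over 1.0 kcal/mol; 298.15 K and 1 atm, ideal gas, are the conditions of the free energies; from two separated molecules a barrier in free energy also counts the free motion that is lost when the two move as one at the saddle point, which the electronic energy leaves out. In electronic energy the barrier is 10.0 kcal/mol for the 1,3-dioxolan-2-yl member and 13.1 kcal/mol for the 3,5-difluorophenyl member; between the two lies a gap of 3.1 kcal/mol, the 1,3-dioxolan-2-yl member being the lower. The 1,3-dioxolan-2-yl member comes to a barrier of 24.5 kcal/mol in free energy, the 3,5-difluorophenyl member to one of 26.8 kcal/mol; the 1,3-dioxolan-2-yl member's is the lower by 2.3 kcal/mol. The change from electronic energy to free energy moves the 1,3-dioxolan-2-yl member's barrier by +14.5 kcal/mol and the 3,5-difluorophenyl member's by +13.7 kcal/mol: the gap (the 3,5-difluorophenyl member's barrier less the 1,3-dioxolan-2-yl member's) goes from +3.1 kcal/mol to +2.3 kcal/mol and so moves by 0.8 kcal/mol. With 461 pairs of 357 reactions of this class counted, the sizes of the moves have these medians: 14.1 kcal/mol for a barrier, 0.3 kcal/mol for a gap; for eight of ten gaps the move is 0.8 kcal/mol or less; of the 338 pairs whose gap is called in electronic energy, the order is kept in free energy by 325, turned round by none and too close to call for 13; the count holds this pair too. If a further pair of this class is in question, carry the gap over from electronic energy to free energy unchanged and allow 0.8 kcal/mol, which covers eight cases of ten; a single barrier is another matter: its median move, 14.1 kcal/mol, is at least twice the gap's, 0.3 kcal/mol; how true the harmonic treatment is lies outside these numbers. This pair's own move of the gap, 0.8 kcal/mol, lies within the 0.8 kcal/mol of eight in ten; the order of the two holds, with the 1,3-dioxolan-2-yl member the lower in electronic energy as in free energy.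

How often such an estimate holds was counted on some computed cases of the class; for further cases it may hold less often.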